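In the reaction as drawn, `c1ccc([CH:8]=[N+:1]=[N-:6])cc1.COC[C:3]#[CH:5]>>COC[C:3]1=[CH:5][N:6]=[N:1][C@H:8]1c1ccccc1`, a phenyl ring and one hydrogen sit on C8, a methoxymethyl group sits on C3, and one hydrogen sits on C5. As drawn, from left to right, this step is a 1,3-dipolar cycloaddition of a diazo compound to an alkyne. The diazo compound is phenyldiazomethane, `c1ccc([CH:8]=[N+:1]=[N-:6])cc1`: a chain of three atoms in which C8 is double-bonded to N1 and N1 is double-bonded to N6, with the formal positive charge on the inner N1 and the formal negative charge on the terminal N6. The alkyne, `COC[C:3]#[CH:5]`, is a terminal one: C3 and C5 share the triple bond, and the methylene carbon on C3 carries the ether oxygen, which bears a methyl group. Two bonds form, C8-C3 and N6-C5, and they join the two ends of the three-atom chain to the two alkyne carbons. C8-N1 drops to a single bond, and C3-C5, triple in the alkyne, is a double bond in the product, `COC[C:3]1=[CH:5][N:6]=[N:1][C@H:8]1c1ccccc1`. This product is a neutral five-membered ring, in which C8 bears four different substituents and is drawn with one defined configuration. One level serves throughout, B3LYP-D3(BJ)/def2-SVP, and the energies are electronic; nothing was optimised in a solvent model: the gas-phase geometries are kept, and the energy in such a model is computed on them as they are; as its zero a barrier has the separated molecules. This step has a barrier of 11.6 kcal/mol in a conductor-like polarizable continuum model of acetonitrile and one of 11.4 kcal/mol in the SMD (solvation model based on density) continuum model of acetonitrile; that makes a shift of -0.2 kcal/mol. Looking at all 520 counted steps of this class, a median shift of -0.8 kcal/mol is found, and a span of -1.3 kcal/mol to -0.2 kcal/mol for eight of ten; this step, itself counted, lies at the upper edge of that span. For a further step that belongs to this class, its barrier in the conductor-like model of acetonitrile less 0.8 kcal/mol stands for the one in the SMD model of acetonitrile; the margin on that is 0.6 kcal/mol, the farthest that the span runs from its median; the margin is as wide as the shift scatters in the class and says nothing of a model's accuracy; the margin of this class is larger than half of its median shift (0.6 kcal/mol against 0.8 kcal/mol): in eight of ten counted steps the barrier shifts the same way, by -1.3 kcal/mol at one end and -0.2 kcal/mol at the other. With this step's own numbers the rule reads 11.6 kcal/mol less 0.8 kcal/mol, or 10.8 kcal/mol, while the SMD model of acetonitrile gives 11.4 kcal/mol, and that leaves 0.6 kcal/mol, inside the margin; with nothing taken off the gap would be 0.2 kcal/mol: on this step the rule does worse than leaving the barrier as it is.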